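We have two bonds to make and two to break, so let us write them under the reaction itself: `COC(OC)[CH2:1][OH:3].C1CC1[N:6]=[CH2:7]>>COC(OC)[CH:1]=[O:3].C1CC1[NH:6][CH3:7]`. H1-C7 and H3-N6 form; H1-C1 and O3-H3 break. The step drawn here, read from left to right, is an uncatalysed transfer of two hydrogens from an alcohol to an imine. Let us read the left side slowly. C1 carries H1 and the oxygen O3, and O3 carries H3. Next to C1 stands a carbon with two methoxy groups. In the partner, N6 bears the three-membered ring and is joined by a double bond to the methylene end, C7. Now we follow the two hydrogens across: H1 passes from C1 to C7, and H3 passes from O3 to N6. On the right side, C1-O3 has risen to a double bond, and C7-N6 has dropped to a single bond.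

The saddle point of this step and the minima on both sides were optimised at B3LYP-D3(BJ)/def2-SVP, in the gas phase. What we want to ask is plain. How high is that saddle point, what separates the two sides, and what does each further level give for these same stationary points? Unless something else is named, an energy here is an electronic energy at B3LYP-D3(BJ)/def2-SVP in the gas phase and a barrier is counted from the separated molecules. On that footing, the calculation places the saddle point at a barrier of 20.9 kcal/mol in electronic energy above the separated molecules at B3LYP-D3(BJ)/def2-SVP in the gas phase. For the two sides we write down a -2.0 kcal/mol reaction energy in electronic energy between the separate, relaxed molecules of the two sides at B3LYP-D3(BJ)/def2-SVP in the gas phase.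

Now we leave the stationary points where they are. We begin with B3LYP/6-31G(d). On the board the saddle point now stands at a barrier of 30.7 kcal/mol in electronic energy above the separated molecules at B3LYP/6-31G(d)//B3LYP-D3(BJ)/def2-SVP in the gas phase. The two sides now carry a -3.1 kcal/mol reaction energy in electronic energy between the separate, relaxed molecules of the two sides at B3LYP/6-31G(d)//B3LYP-D3(BJ)/def2-SVP in the gas phase. Going from B3LYP-D3(BJ)/def2-SVP to B3LYP/6-31G(d)//B3LYP-D3(BJ)/def2-SVP, in electronic energy in the gas phase, raises the barrier, counted from the separated molecules, by 9.8 kcal/mol.

We turn next to ωB97X-D/6-311+G(d,p). Here the calculation has a barrier of 30.0 kcal/mol in electronic energy above the separated molecules at ωB97X-D/6-311+G(d,p)//B3LYP-D3(BJ)/def2-SVP in the gas phase. Beside it we note a -2.1 kcal/mol reaction energy in electronic energy between the separate, relaxed molecules of the two sides at ωB97X-D/6-311+G(d,p)//B3LYP-D3(BJ)/def2-SVP in the gas phase. Going from B3LYP-D3(BJ)/def2-SVP to ωB97X-D/6-311+G(d,p)//B3LYP-D3(BJ)/def2-SVP, in electronic energy in the gas phase, raises the barrier, counted from the separated molecules, by 9.1 kcal/mol.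

Then we change the basis set and take ωB97X-D/def2-TZVP. The saddle point stands at a barrier of 30.1 kcal/mol in electronic energy above the separated molecules at ωB97X-D/def2-TZVP//B3LYP-D3(BJ)/def2-SVP in the gas phase. We add a -2.5 kcal/mol reaction energy in electronic energy between the separate, relaxed molecules of the two sides at ωB97X-D/def2-TZVP//B3LYP-D3(BJ)/def2-SVP in the gas phase for the two sides. Going from B3LYP-D3(BJ)/def2-SVP to ωB97X-D/def2-TZVP//B3LYP-D3(BJ)/def2-SVP, in electronic energy in the gas phase, raises the barrier, counted from the separated molecules, by 9.2 kcal/mol.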